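Three atoms react here, and the drawing shows which groups sit on them: `C/C=C\[NH:2][O:6][CH3:3]>>C/C=C\[N@@H+:2]([O-:6])[CH3:3]`.

Sorted by what happens to the bonds, this step stands with steps that start from one molecule, from two public data sets, recomputed at one level, in which likewise a carbon-nitrogen bond forms and a carbon-oxygen bond breaks. The sorting looks at the changing bonds and at which of them share an atom, at nothing beyond in the molecule; the members hold up to 10 non-hydrogen atoms.

What sits on the nitrogen? In the reactant, N2 carries one hydrogen and a propenyl chain, attached through an alkene carbon, so a carbon-carbon double bond stands directly next to N2. The other end of the chain is a methyl group, and the double bond is drawn cis, with N2 and that methyl group on the same side. The third bond of N2 goes to O6.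

What sits on the oxygen? O6 is neutral and has two bonds, one to N2 and one to C3. It bears no hydrogen.

What is C3? It is a methyl carbon with three hydrogens, and O6 is its only non-hydrogen neighbour.

Which bonds change? There are two, and they share C3. C3-O6 breaks and C3-N2 forms in the same step, so the methyl group passes from O6 to the atom bonded to it.

What is new in the product? The new bond C3-N2 gives N2 four different substituents: hydrogen, the propenyl chain, the methyl group and O6. N2 is a stereocentre, drawn as one configuration, and bears a formal positive charge. O6 now has a single bond and bears a formal negative charge.

Both barriers count from the minimum at the reactant end of the path, at B3LYP-D3(BJ)/def2-SVP, with geometries and harmonic frequencies of that level, as an ideal gas at 298.15 K and 1 atm; in this class one molecule passes through the saddle point. To the electronic barrier are added the changes in zero-point energy and thermal enthalpy and the entropy term, which is minus the temperature times the change in entropy. In free energy the barrier of this step reads 74.9 kcal/mol, in electronic energy 76.0 kcal/mol: they differ by the correction, -1.1 kcal/mol.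

111 steps counted for the class: a median correction of -1.6 kcal/mol, four in five between -2.4 kcal/mol and -0.5 kcal/mol; this step's correction lies inside that range. To estimate a further step of this class, take 1.6 kcal/mol off its electronic barrier and expect to be within 1.1 kcal/mol, as for at least four in five counted steps. What the median correction gives here, 74.4 kcal/mol, misses the computed 74.9 kcal/mol by 0.5 kcal/mol: inside the margin.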